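The bonds that have to be made and broken stand in the reaction `C[N:9](C#N)[O:6][CH3:5]>>C[N+:9](C#N)([O-:6])[CH3:5]`: C5-N9 forms and C5-O6 breaks. The class of this step gathers steps that start from one molecule, drawn from two public data sets and recomputed alike, in each of which, as here, a carbon-nitrogen bond forms and a carbon-oxygen bond breaks. Of a structure only the changing bonds, and which of them have an atom in common, decide on membership; 10 non-hydrogen atoms is the largest member's size. The reactant is an open-chain cyanamide with six non-hydrogen atoms and no formal charge. N9, the nitrogen outside the cyano group, has three neighbours: an unlabelled methyl group, the carbon of the cyano group, and O6. O6 has two neighbours, N9 and the methyl carbon C5, and C5 bears three hydrogens. The three reacting atoms form an open chain, C5 on O6 and O6 on N9, with O6 at its centre. C5 is the atom that the two changing bonds have in common: the methyl group passes from O6 to its neighbour N9. New in the product is the bond from C5 to N9, which gives N9 four substituents, two methyl groups, the cyano group and O6, and a formal positive charge. O6 now has N9 as its one neighbour and bears a formal negative charge. Reactant and product are isomers. Both barriers are electronic energies in the gas phase, counted from the minimum at the reactant end of the path, on geometries from B3LYP-D3(BJ)/def2-SVP. Between M06-2X/def2-TZVP and ωB97M-V/def2-TZVP this step's barrier moves by -2.3 kcal/mol: from 79.9 kcal/mol to 77.6 kcal/mol. Among the 120 steps of its class computed alike the median move is -2.3 kcal/mol; between -3.1 kcal/mol and -0.2 kcal/mol lie eight of ten: this step lies inside that span. What carries over to a next step computed alike is the barrier at M06-2X/def2-TZVP plus the class's median, with an allowance of 2.1 kcal/mol, as an estimate of the barrier at ωB97M-V/def2-TZVP: it held in eight of ten or more of these steps. For this step the sum of 79.9 kcal/mol and the median is 77.6 kcal/mol; the barrier at ωB97M-V/def2-TZVP is 77.6 kcal/mol, 0.0 kcal/mol away, within the allowance; without the median the distance is 2.3 kcal/mol. This step belongs to the 120 steps counted.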